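Start with what sits on the reacting atoms in `C/[N:6]=[N+:4](\C)[N-:5]C(=O)C(F)(F)F.C/[CH:3]=[CH:8]\C>>C[N:6]1[N:4](C)[N:5](C(=O)C(F)(F)F)[C@H:8](C)[C@@H:3]1C`: a methyl group on N6, a methyl group on N4, a trifluoroacetyl group on N5, joined through its carbonyl carbon, and one methyl group and one hydrogen on each of C3 and C8.

As drawn, from left to right, this step is a 1,3-dipolar cycloaddition of an azimine to an alkene.

The azimine is `C/[N:6]=[N+:4](\C)[N-:5]C(=O)C(F)(F)F`, an open chain of three nitrogens, with a double bond between N6 and N4 and a single bond between N4 and N5. N4 carries the formal positive charge and N5 the formal negative charge. Across the double bond between N6 and N4, the two methyl groups are drawn cis. The alkene is `C/[CH:3]=[CH:8]\C`, with a double bond between C3 and C8 and its two methyl groups drawn cis.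

Two bonds form: N6-C3 and N5-C8. N6-N4 drops to a single bond, and C3-C8 drops to a single bond. The transition state of this step is endo, with methyl as the reference group on the alkene, and at that saddle point the reacting atoms form a ring of five atoms.

The product is `C[C@@H:8]1[C@H:3](C)[N:6](C)[N:4](C)[N:5]1C(=O)C(F)(F)F`. Its five-membered ring holds three nitrogens in a row and two carbons, all joined by single bonds. It carries no formal charge, and C3 and C8 are drawn in it as stereocentres.

As its zero a barrier has the separated molecules; the structures are the gas-phase ones throughout, and a solvent model is laid on them in single-point calculations; one level serves throughout, B3LYP-D3(BJ)/def2-SVP, and the energies are electronic. In a conductor-like polarizable continuum model of acetonitrile this step's barrier is 10.4 kcal/mol; in the SMD (solvation model based on density) continuum model of acetonitrile it is 9.6 kcal/mol; the shift with the change of model is -0.8 kcal/mol. In the class as counted, 224 steps, the shift of the barrier has -0.7 kcal/mol as its median and -1.2 kcal/mol to -0.3 kcal/mol as the span of eight in ten; this step belongs to those counted and lies within that span. Turning to a further step of this class, its barrier in the conductor-like model of acetonitrile less 0.7 kcal/mol stands for the one in the SMD model of acetonitrile; the margin that goes with the estimate is 0.5 kcal/mol (so far does the span reach from its median); the margin is on the shift alone, not on how true either model is; more than half of the median shift is margin here (0.5 kcal/mol of 0.7 kcal/mol): the direction carries to a further step, the size much less so. Carried out on this step, the rule gives 10.4 kcal/mol less 0.7 kcal/mol, that is 9.7 kcal/mol; the barrier computed in the SMD model of acetonitrile is 9.6 kcal/mol; the gap, 0.1 kcal/mol, lies inside the margin; without the 0.7 kcal/mol of the rule the gap is 0.8 kcal/mol. On the same geometries the more reliable ωB97M-V/def2-TZVP puts this step's gas-phase barrier 7.6 kcal/mol higher than B3LYP-D3(BJ)/def2-SVP does.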